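Take a look at today's step, class: `CO[C:4]([CH:1]=[CH2:9])=[CH2:8].CO/[CH:2]=[CH:6]/[N+](=O)[O-]>>CO[C:4]1=[CH:1][CH2:9][C@@H:2](OC)[C@H:6]([N+](=O)[O-])[CH2:8]1`.

The forecaster thought that an electron-rich four-carbon unit would meet an electron-poor double bond here. Before you follow that thought, read the structures with me. The step drawn here, read from left to right, is a Diels-Alder reaction. Partner A is `[CH2:9]=[CH:1][C:4](=[CH2:8])OC`, which bears C1, C4, C8 and C9, and partner B is `CO/[CH:2]=[CH:6]/[N+](=O)[O-]`, which bears C2 and C6. Two bonds must form, C9-C2 and C8-C6, and the ring of the product has six atoms. One methoxy group stands on C4, another stands on C2, and the nitro group stands on C6.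

What would you forecast from this alone? The forecaster reasoned that the methoxy group on C4 would push electron density toward the terminal carbon C8. It reasoned that the nitro group on C6 would make C2 the electron-poor carbon. The forecaster thought that the methoxy group on C2 would give some density back and blunt that polarization. The forecaster argued that this would weaken the match between the partners. The forecaster judged that pairing C8 with C6 would be an unfavourable choice and would cost some energy. The forecaster inferred its barrier from that balance of a good pairing and two penalties.

What about the two new bonds? The forecaster reasoned that the nitro group would be the strongest director. It expected the bond to C2 to develop further and C9-C2 to be the shorter of the two. The forecaster expected C8-C6 to be the longer one because C6 would carry a developing anionic centre. And the transition state? The forecaster reasoned that an exothermic step with so strong a pairing should reach it early.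

Now put the structures aside and turn to the calculation. Which orbital pair lies closer? For the two partners the calculation places the HOMO of partner A at -6.2 eV at B3LYP-D3(BJ)/def2-SVP and the LUMO of partner B at -2.1 eV at B3LYP-D3(BJ)/def2-SVP. The gap from the HOMO of partner A to the LUMO of partner B at B3LYP-D3(BJ)/def2-SVP, 4.1 eV, is smaller than the gap from the HOMO of partner B to the LUMO of partner A at B3LYP-D3(BJ)/def2-SVP, 6.6 eV.

How high is the climb? You need one convention for every energy that comes next: unless something else is named, barriers are counted from the separated molecules and given in electronic energy, in the gas phase, at PBE0-D3(BJ)/def2-TZVP//B3LYP-D3(BJ)/def2-SVP. Now the climb itself, method by method. On the geometries optimised at B3LYP-D3(BJ)/def2-SVP, the saddle point's and those of the minima on both sides, the barrier in electronic energy above the separated molecules in the gas phase comes to 16.1 kcal/mol at B3LYP-D3(BJ)/def2-SVP, 20.5 kcal/mol at M06-2X/6-311+G(d,p), 18.7 kcal/mol at M06-2X/6-31G(d), 23.9 kcal/mol at ωB97M-V/def2-TZVP and 18.9 kcal/mol at PBE0-D3(BJ)/def2-TZVP. The blind forecast of 13.0 kcal/mol for the barrier in electronic energy above the separated molecules at PBE0-D3(BJ)/def2-TZVP//B3LYP-D3(BJ)/def2-SVP in the gas phase was 5.9 kcal/mol too low. And the step as a whole? The calculation arrives at a reaction energy that comes to -46.7 kcal/mol in electronic energy between the separate, relaxed molecules of the two sides at PBE0-D3(BJ)/def2-TZVP//B3LYP-D3(BJ)/def2-SVP in the gas phase.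

Let us walk over to the geometry of the saddle point. The optimised structure has C9-C2 at 2.22 Å at the transition state. The forecast of 2.15 Å for C9-C2 was 0.07 Å too short, which counts as a hit. Turn now to the other new bond, where you read C8-C6 at 2.27 Å. The forecast of 2.50 Å for C8-C6 was 0.23 Å too long. At the other end of the path you find C9-C2 at 1.54 Å at the product end of the path and C8-C6 at 1.54 Å.

One question remains, and it needs a convention of its own: the bond orders are of Wiberg's kind, in the IAO basis and the charges are IAO charges, at B3LYP-D3(BJ)/def2-SVP. The new bonds stand at C9-C2 with a bond order of 0.36 at the transition state and C8-C6 with a bond order of 0.32. Inside the reacting skeleton you have C1-C4 with a bond order of 1.29 and C9-C1 with a bond order of 1.51. Next to them stand C4-C8 with a bond order of 1.44 and C2-C6 with a bond order of 1.36. The two forming bonds have made 34% of their change in bond order on average. C9-C2 and C8-C6 are about equally far along at the transition state. Along the path the bonds change in one stage. The blind forecast that the transition state would be early holds: the saddle point is early.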